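`C[S@:9](=[O:8])[CH2:6][CH2:7]C(F)(F)C(F)(F)F>>C[S:9][OH:8].FC(F)(F)C(F)(F)[CH:7]=[CH2:6]`

`COc1ccccc1[CH2:7][CH2:6][S@@:9](C)=[O:8]>>COc1ccccc1[CH:7]=[CH2:6].C[S:9][OH:8]`

Each of the two reactions drawn here, read from left to right, is a sulfoxide syn elimination.

The one change between the two structures is the group on C7: the pentafluoroethyl member carries a pentafluoroethyl group there, the 2-methoxyphenyl member a 2-methoxyphenyl group. Each reactant is a methyl sulfoxide. S9 holds a methyl group, the oxygen O8 and the methylene carbon C6, and C6 is joined to C7, a second methylene carbon with H7 as one of its two hydrogens. In the pentafluoroethyl member, C7 is bound to a carbon bearing two fluorines, and that carbon to a trifluoromethyl carbon. In the 2-methoxyphenyl member, C7 is bound to a carbon of a benzene ring, and the methoxy group stands on the neighbouring ring carbon.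

In both members, H7-O8 forms, H7-C7 breaks and C6-S9 breaks, while C7-C6 rises to a double bond and S9-O8 drops to a single bond. The changed group sits directly on a reacting atom: C7, the carbon that gives up H7, one bond from C6 and two from S9. Each reaction gives two molecules. One is methanesulfenic acid, the same in both members, with S9 bound to its methyl group and O8, and the former H7 on O8. The other is a terminal alkene with the changed group on C7.

Both levels are asked on one set of geometries, optimised at B3LYP-D3(BJ)/def2-SVP; either member's barrier starts from the reactant at its lowest located minimum; all barriers here are electronic energies in the gas phase; a gap is called only where it is larger than 1.0 kcal/mol.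

The pentafluoroethyl member's barrier stands at 21.8 kcal/mol and the 2-methoxyphenyl member's at 25.2 kcal/mol at B3LYP-D3(BJ)/def2-SVP; the gap is 3.4 kcal/mol, and the lower barrier is the pentafluoroethyl member's.

At B3LYP-D3(BJ)/def2-TZVP the calculation gives 29.1 kcal/mol for the pentafluoroethyl member and 31.5 kcal/mol for the 2-methoxyphenyl member, a gap of 2.4 kcal/mol with the pentafluoroethyl member as the lower.

Going from B3LYP-D3(BJ)/def2-SVP to B3LYP-D3(BJ)/def2-TZVP, the barrier of the pentafluoroethyl member moves by +7.3 kcal/mol, that of the 2-methoxyphenyl member by +6.3 kcal/mol; with its sign, as the 2-methoxyphenyl member's barrier less the pentafluoroethyl member's, the gap reads +3.4 kcal/mol and then +2.4 kcal/mol: a move of 1.0 kcal/mol.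

Over 74 counted pairs, made of 69 reactions of this class, a barrier's move has a median size of 6.2 kcal/mol, a gap's move one of 0.7 kcal/mol, and eight of ten gaps move by no more than 1.5 kcal/mol; counted over the 59 pairs whose gap is called at B3LYP-D3(BJ)/def2-SVP: the same order at B3LYP-D3(BJ)/def2-TZVP in 54, the other order in none, too close to call in 5; this pair is among those counted.

Where a further pair of the class comes in, what the gap is at B3LYP-D3(BJ)/def2-SVP serves as the estimate at B3LYP-D3(BJ)/def2-TZVP, and 1.5 kcal/mol is what eight of ten keep within; a single barrier is another matter: its median move, 6.2 kcal/mol, is at least twice the gap's, 0.7 kcal/mol; these numbers are on the change of level alone, not on how true either level is.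

This pair's gap moves by 1.0 kcal/mol, within the 1.5 kcal/mol that eight of ten keep; the pair's order holds: the pentafluoroethyl member has the lower barrier at B3LYP-D3(BJ)/def2-SVP and at B3LYP-D3(BJ)/def2-TZVP.

How often such an estimate holds was counted on some computed cases of the class; for further cases it may hold less often.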